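The reactant `C[C@@H:2]([CH:9]=O)[CH2:3]O` is a short chain built around C2. This carbon bears a methyl group, the aldehyde carbon C9 and the carbon C3. C3 in turn carries a hydroxyl group and the hydrogen H3. The products are the enol `C/[CH:2]=[CH:3]/O` and formaldehyde, `[CH2:9]=O`. Read off the drawn structures, C3-H3 breaks, C9-H3 forms, C2-C9 breaks, and C2-C3 rises to a double bond. The reacting atoms H3, C3, C2 and C9 form a ring of four atoms at the transition state, so the hydrogen passes from one carbon to another across the very bond that is to be cut.

What would one expect from these structures alone? The forecaster reasoned that a four-membered array of this kind should demand a very high barrier. It thought that the hydroxyl group on C3 and the methyl group on C2 would help only slightly, and that the polarisation of the carbonyl group would give no advantage. The forecaster judged the two separate products to be less stable than the reactant, and it therefore expected a late transition state. The forecaster argued that the light hydrogen needs only a short excursion, so its departure from C3 should precede the cleavage of the heavier skeleton. A single saddle point with no intermediate was expected, so the bonds should change in one continuous stage.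

Two conventions are needed to follow the path. For the description of the bonds, charges are IAO charges and bond orders are Wiberg bond orders in the IAO basis. For the energies, the level is B3LYP-D3(BJ)/def2-SVP in the gas phase and the energies are given in electronic energy, unless something else is named; a barrier is counted from the minimum at the reactant end of the path.

The place to look on the reactant side of the path is the hydrogen H3, which sits between its old partner C3 and its new partner C9, with the carbon skeleton beside it. In the calculation, 25% into the stretch of the path in which the bonds change, the electronic energy at B3LYP-D3(BJ)/def2-SVP in the gas phase stands at 49.2 kcal/mol above the minimum at the reactant end of the path; C9-H3 is 1.50 Å long (bond order 0.25), C3-H3 is 1.34 Å long (0.63), C2-C9 is 1.63 Å long (0.86).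

Where along this stretch does the saddle point fall? According to the computed path, the transition state lies at 43% of the stretch of the path in which the bonds change. On the character of that saddle point, the blind forecast that the transition state would be late does not hold: judged by how far the bond changes have come, the transition state is central.

The height of the climb is the next question. The optimised saddle point corresponds to a barrier of 65.9 kcal/mol in electronic energy above the minimum at the reactant end of the path at B3LYP-D3(BJ)/def2-SVP in the gas phase. A single-point refinement on the same geometry gives a barrier of 69.6 kcal/mol in electronic energy above the minimum at the reactant end of the path at ωB97M-V/def2-TZVP//B3LYP-D3(BJ)/def2-SVP in the gas phase. The blind forecast of 78.0 kcal/mol for the barrier in electronic energy above the minimum at the reactant end of the path at B3LYP-D3(BJ)/def2-SVP in the gas phase came out 12.1 kcal/mol too high.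

Do the bonds change together or one after the other? Each bond can be located by the position of its midpoint. For the hydrogen's old bond, C3-H3 is half changed at 31% of the stretch of the path in which the bonds change. For the skeletal bond, C2-C9 is half changed at 59% of that stretch. Regarding the sequence of these two, the blind forecast that C3-H3 would change before C2-C9 along the path holds: along the path C3-H3 changes before C2-C9. The bond that the hydrogen makes can be set against the skeletal bond in the same way: along the path C9-H3 changes before C2-C9. As to the profile of the whole event, the blind forecast that the path would run in one stage holds: along the path the bonds change in one stage.

What remains to be inspected is the product end, where the question is how the two fragments stand with respect to each other across the former link between C2 and C9, and what the energy is there. At that end of the computed path, 98% into the stretch of the path in which the bonds change, the electronic energy at B3LYP-D3(BJ)/def2-SVP in the gas phase stands at 36.5 kcal/mol above the minimum at the reactant end of the path; C9-H3 is 1.11 Å long (bond order 0.90), C3-H3 is 2.30 Å long (0.00), C2-C9 is 2.24 Å long (0.16).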